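Which groups sit on the reacting atoms of `C[S@:7](=[O:9])[C:6]1([CH:2]2CCC2)CCC1>>C[S:7][OH:9].C1C[C:6](=[C:2]2CCC2)C1`? The reactant holds two four-membered rings, joined by a single bond. C6 belongs to one ring and carries S7. C2 belongs to the other and carries H2. S7 also bears a methyl group and O9.

The step drawn here, read from left to right, is a sulfoxide syn elimination.

What must change in the bonds? H2-O9 forms, while H2-C2 and C6-S7 break. C2-C6 rises to a double bond. The products are `C1CC(=C2CCC2)C1` and `CSO`.

How high should the climb be? The forecaster reasoned that losing sulfur from the quaternary carbon C6 would ease the reactant and pull the barrier down. The barrier should come out below that of an unhindered alkyl sulfoxide.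

And how should the two sides compare? The forecaster expected the alkyl groups to support the tetrasubstituted double bond. A double bond exocyclic to two four-membered rings would cost something in return. The forecaster judged that the products should roughly balance the lost sulfur-oxygen double bond. The balance should tip slightly uphill.

The climb needs a frame: unless something else is named, barriers are counted from the reactant at its lowest located minimum and given in electronic energy, in the gas phase, at ωB97M-V/def2-TZVP//B3LYP-D3(BJ)/def2-SVP. The calculation finds a 39.8 kcal/mol barrier above the reactant at its lowest located minimum, in electronic energy at ωB97M-V/def2-TZVP//B3LYP-D3(BJ)/def2-SVP in the gas phase. The blind forecast of 25.0 kcal/mol for the barrier in electronic energy above the reactant at its lowest located minimum at ωB97M-V/def2-TZVP//B3LYP-D3(BJ)/def2-SVP in the gas phase proved 14.8 kcal/mol too low.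

What becomes of that number in other kinds of energy? Zero-point energy brings a 35.4 kcal/mol barrier above the reactant at its lowest located minimum, in electronic energy with zero-point energy at ωB97M-V/def2-TZVP//B3LYP-D3(BJ)/def2-SVP in the gas phase. Enthalpy comes next, with a 35.6 kcal/mol barrier above the reactant at its lowest located minimum, in enthalpy at ωB97M-V/def2-TZVP//B3LYP-D3(BJ)/def2-SVP in the gas phase. Free energy then gives a 34.8 kcal/mol barrier above the reactant at its lowest located minimum, in free energy (harmonic, 1 atm) at ωB97M-V/def2-TZVP//B3LYP-D3(BJ)/def2-SVP in the gas phase. Treating the low modes after Grimme yields a 35.1 kcal/mol barrier above the reactant at its lowest located minimum, in free energy (low modes after Grimme, 1 atm) at ωB97M-V/def2-TZVP//B3LYP-D3(BJ)/def2-SVP in the gas phase.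

A standard state for a dissolved substance names the reference concentration at which its free energy is counted. On that footing the step has a 34.8 kcal/mol barrier above the reactant at its lowest located minimum, in free energy (harmonic, 1 M) at ωB97M-V/def2-TZVP//B3LYP-D3(BJ)/def2-SVP in the gas phase. With the low modes after Grimme it has a 35.1 kcal/mol barrier above the reactant at its lowest located minimum, in free energy (low modes after Grimme, 1 M) at ωB97M-V/def2-TZVP//B3LYP-D3(BJ)/def2-SVP in the gas phase.

What do other levels make of the same structures? Keeping the structures of the saddle point and of the minima on both sides as B3LYP-D3(BJ)/def2-SVP gave them, the barrier in electronic energy above the reactant at its lowest located minimum in the gas phase is 26.4 kcal/mol at B3LYP-D3(BJ)/def2-SVP, 32.7 kcal/mol at B3LYP-D3(BJ)/def2-TZVP, 34.8 kcal/mol at M06-2X/6-311+G(d,p), 35.2 kcal/mol at PBE0-D3(BJ)/def2-TZVP and 39.8 kcal/mol at ωB97M-V/def2-TZVP. Set against the level of the geometry, from B3LYP-D3(BJ)/def2-SVP to B3LYP-D3(BJ)/def2-TZVP//B3LYP-D3(BJ)/def2-SVP the barrier, counted from the reactant at its lowest located minimum, rises by 6.3 kcal/mol; both barriers are in electronic energy in the gas phase. Likewise, from B3LYP-D3(BJ)/def2-SVP to M06-2X/6-311+G(d,p)//B3LYP-D3(BJ)/def2-SVP the barrier, counted from the reactant at its lowest located minimum, rises by 8.4 kcal/mol; both barriers are in electronic energy in the gas phase. In the same way, from B3LYP-D3(BJ)/def2-SVP to PBE0-D3(BJ)/def2-TZVP//B3LYP-D3(BJ)/def2-SVP the barrier, counted from the reactant at its lowest located minimum, rises by 8.8 kcal/mol; both barriers are in electronic energy in the gas phase.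

Continuum solvents come last. At B3LYP-D3(BJ)/def2-SVP, in electronic energy, a conductor-like polarizable continuum model of acetonitrile in place of the gas phase raises the barrier, counted from the reactant at its lowest located minimum, by 2.4 kcal/mol. With acetonitrile again, at B3LYP-D3(BJ)/def2-SVP, in electronic energy, the SMD (solvation model based on density) continuum model of acetonitrile in place of the gas phase raises the barrier, counted from the reactant at its lowest located minimum, by 1.5 kcal/mol. For toluene, at B3LYP-D3(BJ)/def2-SVP, in electronic energy, a conductor-like polarizable continuum model of toluene in place of the gas phase raises the barrier, counted from the reactant at its lowest located minimum, by 1.3 kcal/mol. At B3LYP-D3(BJ)/def2-SVP, in electronic energy, the SMD (solvation model based on density) continuum model of toluene in place of the gas phase moves the barrier, counted from the reactant at its lowest located minimum, by 0.3 kcal/mol: the two values count as about the same.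

Where does the step lead? The path has a 2.0 kcal/mol reaction energy between the minima at the two ends of the path, in electronic energy at B3LYP-D3(BJ)/def2-SVP in the gas phase. The step shows a 13.0 kcal/mol reaction energy between the minima at the two ends of the path, in electronic energy at ωB97M-V/def2-TZVP//B3LYP-D3(BJ)/def2-SVP in the gas phase. The products have a 22.4 kcal/mol reaction energy between the separate, relaxed molecules of the two sides, in electronic energy at ωB97M-V/def2-TZVP//B3LYP-D3(BJ)/def2-SVP in the gas phase. The blind forecast of 3.0 kcal/mol for the reaction energy in electronic energy between the separate, relaxed molecules of the two sides at ωB97M-V/def2-TZVP//B3LYP-D3(BJ)/def2-SVP in the gas phase proved 19.4 kcal/mol too low.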